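The reaction `COC[C:10](=[C:7]=[O:9])[C:3](C)=[O:1].C[C:5]#[CH:6]>>COC[c:10]1[c:7](=[O:9])[cH:6][c:5](C)[o:1][c:3]1C` joins propyne to a molecule in which C10 carries three groups: the ketone carbon C3 with its oxygen O1, the ketene carbon C7 with its oxygen O9, and a methoxymethyl group. Two bonds form, O1-C5 and C7-C6. In the same step C3-C10 rises to a double bond, while O1-C3 and C10-C7 each drop to a single bond and C5-C6 drops from a triple to a double bond. The product `COC[c:10]1[c:3](C)[o:1][c:5](C)[cH:6][c:7]1=[O:9]` has a six-membered ring that holds one oxygen. The one change between the two reactions is the group on C10: the second member, `C[C:3](=[O:1])[C:10](=[C:7]=[O:9])C1CCCC1`, bears cyclopentyl in place of methoxymethyl. C10 forms no new bond, and it stands next to C7, which does.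

One would expect a secondary alkyl group on C10 to donate weakly and to work against the flat arrangement of the closure. The forecaster reasoned that such donation would make the reacting system a poorer acceptor toward propyne. It thought that the primary carbon of the methoxymethyl group would demand less room at C10. It argued that the oxygen of that group would pull electron density out and make the system a better acceptor. The forecaster expected the methoxymethyl member to have the lower barrier, and it reasoned that the remote position of the group would limit the gap between the two barriers.

What follows is electronic energy at ωB97M-V/def2-TZVP on geometries from B3LYP-D3(BJ)/def2-SVP in the gas phase wherever nothing else is named, with each barrier counted from the separated molecules. On the direction of the effect, the blind forecast that the methoxymethyl member would have the lower barrier holds: the barrier in electronic energy above the separated molecules at ωB97M-V/def2-TZVP//B3LYP-D3(BJ)/def2-SVP in the gas phase for the methoxymethyl member, 20.3 kcal/mol, is lower than that for the cyclopentyl member, 22.8 kcal/mol. The blind forecast of 1.2 kcal/mol for the gap by which the methoxymethyl member would lie below the other, both barriers taken in electronic energy above the separated molecules at ωB97M-V/def2-TZVP//B3LYP-D3(BJ)/def2-SVP in the gas phase, came out 1.3 kcal/mol too small, which counts as a hit. Set side by side, the barrier in electronic energy above the separated molecules at ωB97M-V/def2-TZVP//B3LYP-D3(BJ)/def2-SVP in the gas phase of the cyclopentyl member lies 2.5 kcal/mol above that of the methoxymethyl member.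

The transition states come next. By bond order is meant the Wiberg bond order in the IAO basis, at B3LYP-D3(BJ)/def2-SVP. The group stands on C10, next to C7. The bond to ask about is therefore C7-C6, then O1-C5. C7-C6 is further along than O1-C5 at the transition state of the methoxymethyl member, and C7-C6 is further along than O1-C5 at the transition state of the cyclopentyl member. Across the pair, the two members are about the same in the O1-C5 distance, the C7-C6 distance, the mean share of their change in bond order that the two forming bonds have made and the synchronicity, all at the transition state. As for the position on the path, the transition state is early in both members. At the end of the step, the reaction energy in electronic energy between the separate, relaxed molecules of the two sides at ωB97M-V/def2-TZVP//B3LYP-D3(BJ)/def2-SVP in the gas phase for the methoxymethyl member, -59.2 kcal/mol, and that for the cyclopentyl member, -59.0 kcal/mol, are about the same. The method used for the geometries has its own barriers for the pair: the barrier in electronic energy above the separated molecules at B3LYP-D3(BJ)/def2-SVP in the gas phase for the methoxymethyl member, 13.4 kcal/mol, is lower than that for the cyclopentyl member, 16.3 kcal/mol.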